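`Brc1ccc(-c2cc[c:1]([N+:3]#[C-:8])cc2)cc1`

Two bonds have to change in this step, C1-N3 and C1-C8, and the drawn reaction shows both: `Brc1ccc(-c2cc[c:1]([N+:3]#[C-:8])cc2)cc1>>Brc1ccc(-c2cc[c:1]([C:8]#[N:3])cc2)cc1`. As drawn, from left to right, this step is a rearrangement of an isocyanide to a nitrile.

The reactant, `[C-:8]#[N+:3][c:1]1ccc(-c2ccc(Br)cc2)cc1`, is a biphenyl: two six-membered carbon rings joined by a single bond between one carbon of each ring. One ring carries a bromine atom para to that junction. The other ring carries the isocyanide group, also para to the junction, and C1 is the ring carbon that holds it. C1 has no hydrogen. Its two ring neighbours each carry one, and its remaining bond goes to N3.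

The group is attached through nitrogen. N3 is bonded to C1 and joined by a triple bond to C8, and it carries the formal positive charge. C8 stands at the end of the chain, bonded to N3 alone, with the formal negative charge and no hydrogen.

C1-N3 breaks and C1-C8 forms, so the group ends up attached through its carbon. The link between N3 and C8 is drawn as a triple bond on both sides of the arrow. No atom enters or leaves, which makes reactant and product isomers, and the bromine, the second ring and the ring junction stay as drawn.

In the product, `[N:3]#[C:8][c:1]1ccc(-c2ccc(Br)cc2)cc1`, the new bond is C1-C8: C1 now bears C8, C8 bears N3 as the end atom of a cyano group, and the two formal charges are gone.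

Gas phase, electronic energies, barriers from the reactant at its lowest located minimum; the geometries come from B3LYP-D3(BJ)/def2-SVP. 42.0 kcal/mol at B3LYP-D3(BJ)/def2-SVP, 37.2 kcal/mol at ωB97M-V/def2-TZVP: this step's barrier moves by -4.8 kcal/mol between the two. Of its class 192 steps are computed alike: for them that move has a median of -5.0 kcal/mol, and eight of ten lie between -5.7 kcal/mol and -4.8 kcal/mol: this step lies at the upper edge of that span. For a next step of this class computed alike: add the class's median to the barrier at B3LYP-D3(BJ)/def2-SVP and allow for 0.7 kcal/mol: so near the sum came to the barrier at ωB97M-V/def2-TZVP in eight of ten or more of these steps. This step's own sum, 37.0 kcal/mol, misses its barrier at ωB97M-V/def2-TZVP by 0.2 kcal/mol: within the allowance.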